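Which groups sit on and next to the reacting atoms in `COC(=O)C[C:1]#[N+:9][S-:5].C[C:3](CC#N)=[CH2:4]>>COC(=O)C[C:1]1=[N:9][S:5][CH2:4][C@:3]1(C)CC#N`?

The step drawn here, read from left to right, is a 1,3-dipolar cycloaddition of a nitrile sulfide to an alkene.

What does the nitrile sulfide carry? Its chain ends in C1, N9 and S5. C1 is joined to N9 by a triple bond, N9 bears the formal positive charge, and S5, the terminal atom, bears the formal negative charge. On its other side C1 holds a methylene group, and that methylene is joined to the carbonyl carbon of a methyl ester. The ester group therefore stands one atom away from C1, while S5 has N9 as its sole neighbour.

What does the alkene carry? Its double bond joins C3 to C4. C4 is a methylene end with two hydrogens. C3 has no hydrogen: it holds a methyl group and a methylene group, and this methylene leads on to a cyano group. The cyano group therefore stands one atom away from C3.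

Which bonds change? Two bonds form between the molecules: C1-C3 joins the nitrile carbon to the substituted alkene carbon, and S5-C4 joins the sulfur to the methylene end. Within the molecules, the triple bond C1-N9 becomes a double bond, and C3-C4 drops to a single bond. The bond between nitrogen and sulfur is drawn single on both sides.

What is new in the product? The two new bonds close a ring of five atoms, and the formal charges are gone. C3 is now a quaternary carbon, drawn with a defined configuration, and S5 holds C4 as its second neighbour.

Both barriers count from the separated molecules, at B3LYP-D3(BJ)/def2-SVP, with geometries and harmonic frequencies of that level, as ideal gases at 298.15 K and 1 atm each; in this class two molecules meet at the saddle point.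

Added here are the changes in zero-point energy and thermal enthalpy and the entropy term, which is minus the temperature times the change in entropy.

A correction of +16.0 kcal/mol leads from 3.4 kcal/mol in electronic energy to 19.4 kcal/mol in free energy.

Two molecules become one unit at the saddle point, so free motion turns into vibration: the entropy term alone comes to +15.3 kcal/mol.

491 reactions counted for the class: a median correction of +13.3 kcal/mol, four in five between +12.2 kcal/mol and +14.8 kcal/mol; here it lies over that range.

Among these reactions a correction of +13.3 kcal/mol brought the electronic barrier to the one in free energy, within a margin of 1.5 kcal/mol, in at least four cases in five.

This reaction's own sum, 16.7 kcal/mol, misses the computed 19.4 kcal/mol by 2.7 kcal/mol: outside the margin.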